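I start with the drawn structures. The azide is `N#CC[N:3]=[N+:8]=[N-:1]`. N3 carries a methylene group that bears a cyano group. N8 is the central nitrogen with the formal positive charge. N1 is the terminal nitrogen with the formal negative charge. The alkene is `CN(C)C(=O)[CH:6]=[CH2:7]`. C6 sits next to the carbonyl carbon of the dimethylamide group. C7 is a plain methylene end.

Now the product, `CN(C)C(=O)[C@@H:6]1[N:3](CC#N)[N:8]=[N:1][CH2:7]1`. I trace the ring in it: N3, N8, N1, C7, C6, and back to N3. Two bonds form. N3-C6 forms. N1-C7 forms. C6-C7 drops to a single bond. N3-N8 drops to a single bond. The substituted nitrogen ends up on the carbon that holds the amide. I commit to that.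

At the saddle point the reacting atoms form a ring of five atoms, and the amide carbonyl group is s-cis to the reacting C6-C7 double bond. The geometries, the saddle point's and those of the minima on both sides, were optimised at B3LYP-D3(BJ)/def2-SVP. Every other level is a single point on those geometries.

What is open? How high is the barrier? How much does the number depend on the level that is named beside it?

I need a convention before any energy: what follows is electronic energy at B3LYP-D3(BJ)/def2-SVP in the gas phase wherever nothing else is named, with each barrier counted from the separated molecules.

Shifts come before barriers. I keep one order of levels throughout. To begin, going from B3LYP-D3(BJ)/def2-SVP to B3LYP-D3(BJ)/6-31G(d)//B3LYP-D3(BJ)/def2-SVP, in electronic energy in the gas phase, lowers the barrier, counted from the separated molecules, by 1.3 kcal/mol. Next, going from B3LYP-D3(BJ)/def2-SVP to PBE0-D3(BJ)/def2-SVP//B3LYP-D3(BJ)/def2-SVP, in electronic energy in the gas phase, moves the barrier, counted from the separated molecules, by 0.0 kcal/mol, which counts as about the same. Then, going from B3LYP-D3(BJ)/def2-SVP to PBE0-D3(BJ)/def2-TZVP//B3LYP-D3(BJ)/def2-SVP, in electronic energy in the gas phase, raises the barrier, counted from the separated molecules, by 3.8 kcal/mol. Two levels remain. Here, going from B3LYP-D3(BJ)/def2-SVP to ωB97X-D/def2-SVP//B3LYP-D3(BJ)/def2-SVP, in electronic energy in the gas phase, raises the barrier, counted from the separated molecules, by 4.4 kcal/mol. Finally, going from B3LYP-D3(BJ)/def2-SVP to ωB97X-D/6-311+G(d,p)//B3LYP-D3(BJ)/def2-SVP, in electronic energy in the gas phase, raises the barrier, counted from the separated molecules, by 6.1 kcal/mol.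

Now the barriers themselves. The geometry's own level yields a barrier of 5.7 kcal/mol in electronic energy above the separated molecules at B3LYP-D3(BJ)/def2-SVP in the gas phase. The second entry is a barrier of 4.4 kcal/mol in electronic energy above the separated molecules at B3LYP-D3(BJ)/6-31G(d)//B3LYP-D3(BJ)/def2-SVP in the gas phase. The calculation then finds a barrier of 5.6 kcal/mol in electronic energy above the separated molecules at PBE0-D3(BJ)/def2-SVP//B3LYP-D3(BJ)/def2-SVP in the gas phase. After it stands a barrier of 9.4 kcal/mol in electronic energy above the separated molecules at PBE0-D3(BJ)/def2-TZVP//B3LYP-D3(BJ)/def2-SVP in the gas phase. Next I note a barrier of 10.1 kcal/mol in electronic energy above the separated molecules at ωB97X-D/def2-SVP//B3LYP-D3(BJ)/def2-SVP in the gas phase. The series closes with a barrier of 11.7 kcal/mol in electronic energy above the separated molecules at ωB97X-D/6-311+G(d,p)//B3LYP-D3(BJ)/def2-SVP in the gas phase.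

The reaction energies get their own pass, same order. I write down a reaction energy in electronic energy between the separate, relaxed molecules of the two sides at B3LYP-D3(BJ)/def2-SVP in the gas phase that comes to -31.4 kcal/mol. Beside it goes a reaction energy in electronic energy between the separate, relaxed molecules of the two sides at B3LYP-D3(BJ)/6-31G(d)//B3LYP-D3(BJ)/def2-SVP in the gas phase that comes to -32.8 kcal/mol. Then comes a reaction energy in electronic energy between the separate, relaxed molecules of the two sides at PBE0-D3(BJ)/def2-SVP//B3LYP-D3(BJ)/def2-SVP in the gas phase that comes to -39.4 kcal/mol. The fourth entry is a reaction energy in electronic energy between the separate, relaxed molecules of the two sides at PBE0-D3(BJ)/def2-TZVP//B3LYP-D3(BJ)/def2-SVP in the gas phase that comes to -34.3 kcal/mol. The fifth is a reaction energy in electronic energy between the separate, relaxed molecules of the two sides at ωB97X-D/def2-SVP//B3LYP-D3(BJ)/def2-SVP in the gas phase that comes to -38.4 kcal/mol. The remaining entry is a reaction energy in electronic energy between the separate, relaxed molecules of the two sides at ωB97X-D/6-311+G(d,p)//B3LYP-D3(BJ)/def2-SVP in the gas phase that comes to -35.0 kcal/mol.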